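The problem concerns the step `C#C[C:4](=C)[C:9](=[O:2])[O:8]C>>[O+:2]#[C-:9].C#C[C:4](=C)[O:8]C`, in which the methyl ester `C#CC(=C)C(=O)OC` gives carbon monoxide and the enol ether `C#CC(=C)OC`. How high is the barrier above the reactant, and where between the two sides does the transition state lie? The energies are electronic energies at B3LYP-D3/TZVP in the gas phase, each side as the set optimised it, each molecule on its own: the energies and the saddle point come from the RGD1 data set, which assigned the saddle point to this reaction with a trained classifier and reports no path followed from it at a DFT level. Ours are the bond orders (Wiberg, IAO basis) and the IAO charges, at B3LYP-D3(BJ)/def2-SVP on the set's geometries.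

The drawn structures fix the bookkeeping. In the reactant, C9 is bonded to C4, to the methoxy oxygen O8 and to O2. In the products, C9 keeps O2 alone, and O8 sits on C4. Thus C9-C4 breaks, C9-O8 breaks, and C4-O8 forms. The reacting atoms C4, C9 and O8 make a ring of three atoms at the saddle point.

From the structures the forecaster reasoned that cleaving a bond between two unsaturated carbons should be costly. It reasoned that the oxygen would have to attack a carbon of little electrophilic character. The forecaster thought that the ethynyl and methylidene groups on C4 could spread developing charge, so the barrier should sit somewhat below that of a saturated ester. On geometry, the forecaster pictured C9 as the pivot of the migration. It expected both breaking bonds to be stretched, and it expected the carbon-oxygen bond to be stretched further.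

For the height, the calculation finds a 96.4 kcal/mol barrier above the reactant. The blind forecast of 83.0 kcal/mol for the barrier was 13.4 kcal/mol too low. The balance of the two sides is a 24.7 kcal/mol reaction energy. The way back has a reverse barrier of 71.7 kcal/mol above the separate products.

The optimised saddle point shows 1.79 Å for C4-O8 and 1.78 Å for C9-C4 and 1.83 Å for C9-O8 at the transition state. For the carbon-carbon bond, the forecast of 1.75 Å for C9-C4 was 0.03 Å too short, which counts as a hit. Turning to the ester carbon-oxygen bond: the forecast of 1.85 Å for C9-O8 was 0.02 Å too long, which counts as a hit. The bond orders speak to the two breaking bonds: the bond order of C9-O8 at the transition state, 0.51, is smaller than that of C9-C4, 0.60. As to position, the three forming and breaking bonds have made 45% of their change in bond order on average at the transition state, and the transition state is central.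

The answer: a barrier of 96.4 kcal/mol above the reactant at B3LYP-D3/TZVP; a central transition state.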